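`Clc1cccc([C:3]2([C:4](=[O:7])[N-:1][Cl:6])CC2)c1`

What happens to this anion when the chlorine leaves and the nitrogen ends up on the ring?

When N1 reaches the ring carbon C3, how far has Cl6 already gone? We will work towards that from the structures. The drawn step is `Clc1cccc([C:3]2([C:4](=[O:7])[N-:1][Cl:6])CC2)c1>>Clc1cccc([C:3]2([N:1]=[C:4]=[O:7])CC2)c1.[Cl-:6]`.

As drawn, from left to right, this step is a Hofmann rearrangement of an N-haloamide anion to an isocyanate and a halide ion.

Take the left side slowly. The molecule holds a three-membered carbon ring. One ring carbon, C3, bears a chlorophenyl group and the carbonyl carbon C4. C4 carries O7 and N1, and N1, with the formal negative charge, carries Cl6. On the right, C3 is bonded directly to N1, the chain N1, C4, O7 is linear as drawn, and a free chloride ion stands apart.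

So C3-N1 forms, while C3-C4 and N1-Cl6 break, and C4-N1 rises to a double bond. Three questions are open. Do these changes run in one stage, or does a species sit between them? How far has each bond come at the saddle point? Which atom carries the negative charge there?

The calculation starts from C3-C4 at 1.54 Å at the reactant end of the path and N1-Cl6 at 1.82 Å. The optimised saddle structure has C3-N1 at 2.04 Å and C3-C4 at 1.67 Å and N1-Cl6 at 2.42 Å at the transition state. The new bond ends as C3-N1 at 1.43 Å at the product end of the path.

Lengths alone give no common measure of progress, so we turn to bond orders. Charges are IAO charges and bond orders are Wiberg bond orders in the IAO basis, at B3LYP-D3(BJ)/ma-def2-SVP (with p functions on hydrogen). C3-N1 stands at 26% of its change in bond order at the transition state, C3-C4 stands at 33% of its change in bond order, and N1-Cl6 stands at 65% of its change in bond order. That brings us to the opening question: along the path N1-Cl6 changes before C3-N1. As for the bond to the carbonyl carbon, along the path C3-C4 lags behind N1-Cl6. Along the path the bonds change in one stage, and the transition state is central.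

Now the charge. The departing chlorine goes from a charge of -0.14 e on Cl6 at the reactant end of the path to a charge of -0.72 e on Cl6 at the transition state. The nitrogen goes from a charge of -0.53 e on N1 at the reactant end of the path to a charge of -0.33 e on N1 at the transition state.

How high is the climb to that point? Unless something else is named, barriers are counted from the minimum at the reactant end of the path and given in free energy (low modes after Grimme, 1 atm), in a conductor-like polarizable continuum model of water, at ωB97M-V/def2-TZVP//B3LYP-D3(BJ)/ma-def2-SVP (with p functions on hydrogen); the geometries were optimised in that medium too. The calculation gives a barrier that comes to 19.0 kcal/mol above the minimum at the reactant end of the path, in free energy (low modes after Grimme, 1 atm) at ωB97M-V/def2-TZVP//B3LYP-D3(BJ)/ma-def2-SVP (with p functions on hydrogen) in a conductor-like polarizable continuum model of water.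

And where does the step end? The path closes with a reaction energy of -38.2 kcal/mol between the minima at the two ends of the path, in free energy (low modes after Grimme, 1 atm) at ωB97M-V/def2-TZVP//B3LYP-D3(BJ)/ma-def2-SVP (with p functions on hydrogen) in a conductor-like polarizable continuum model of water.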